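In `c1ccc([N+:4](=[CH2:1])[O-:9])cc1.C[CH:3]=[CH2:6]>>C[C@@H:3]1[CH2:1][N:4](c2ccccc2)[O:9][CH2:6]1` the nitrogen N4 carries a methylene carbon C1, an oxygen O9 and a phenyl ring, and propene brings C3, which bears the methyl group, and the terminal carbon C6. In `COC(=O)C[N+:4](=[CH2:1])[O-:9].C[CH:3]=[CH2:6]>>COC(=O)C[N:4]1[CH2:1][C@@H:3](C)[CH2:6][O:9]1` the labelled atoms keep their places, and N4 carries a (methoxycarbonyl)methyl group in place of the phenyl ring. Both drawings close a ring of five atoms: C1-C3 forms and O9-C6 forms. The one change sits on N4, which is an end of neither new bond and stands next to both C1 and O9.

What should this change do to the barrier? The forecaster reasoned that the phenyl ring would conjugate with the nitrone through N4 and stabilize the reactant. It expected that stabilization to be largely lost at the transition state. The phenyl nitrone would then start from a deeper well and have a higher barrier. The (methoxycarbonyl)methyl group should offer no conjugation through its saturated carbon and should leave the dipole with its full reactivity. The forecaster concluded that the (methoxycarbonyl)methyl member would have the lower barrier, and it guessed a size for the gap.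

Here the level is ωB97M-V/def2-TZVP//B3LYP-D3(BJ)/def2-SVP in the gas phase, energies are told in electronic energy and a barrier is measured from the separated molecules, save where something else is named. On the order of the two barriers: the blind forecast that the (methoxycarbonyl)methyl member would have the lower barrier does not hold: the barrier in electronic energy above the separated molecules at ωB97M-V/def2-TZVP//B3LYP-D3(BJ)/def2-SVP in the gas phase for the phenyl member, 11.3 kcal/mol, is lower than that for the (methoxycarbonyl)methyl member, 14.2 kcal/mol. The blind forecast of 2.0 kcal/mol for the gap by which the (methoxycarbonyl)methyl member would lie below the other, both barriers taken in electronic energy above the separated molecules at ωB97M-V/def2-TZVP//B3LYP-D3(BJ)/def2-SVP in the gas phase, came out 4.9 kcal/mol too large.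

How large is the effect of the group? With the group on N4 changed from phenyl to (methoxycarbonyl)methyl, the barrier in electronic energy above the separated molecules at ωB97M-V/def2-TZVP//B3LYP-D3(BJ)/def2-SVP in the gas phase of the (methoxycarbonyl)methyl member lies 2.9 kcal/mol above that of the phenyl member.

What do the two saddle points look like? C1 stands on N4, and C1-C3 is the bond to ask about now. In the optimised structures, C1-C3 at the transition state of the phenyl member, 2.18 Å, is longer than that bond at the transition state of the (methoxycarbonyl)methyl member, 2.14 Å.

O9 stands on N4 as well, and it belongs to O9-C6. For this bond the calculation has O9-C6 measuring 2.20 Å at the transition state of the phenyl member and O9-C6 measuring 2.17 Å at the transition state of the (methoxycarbonyl)methyl member.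

Where do the saddle points stand on the path, and how is the charge placed? The bond orders are of Wiberg's kind, in the IAO basis and the charges are IAO charges, at B3LYP-D3(BJ)/def2-SVP. Along the path, the transition state is early in both members. At the four atoms that make the new bonds, the two members are about the same in the charge on C1, the charge on O9, the charge on C3 and the charge on C6, all at the transition state.

Where does the step end? Each path closes in its ring, and for the two rings the reaction energy in electronic energy between the separate, relaxed molecules of the two sides at ωB97M-V/def2-TZVP//B3LYP-D3(BJ)/def2-SVP in the gas phase for the phenyl member, -38.1 kcal/mol, is lower than that for the (methoxycarbonyl)methyl member, -35.2 kcal/mol.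

Beside all this stands a second pair of barriers: the barrier in electronic energy above the separated molecules at B3LYP-D3(BJ)/def2-SVP in the gas phase for the phenyl member, 5.4 kcal/mol, is lower than that for the (methoxycarbonyl)methyl member, 8.5 kcal/mol.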